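`C[C:3](C)=[O+:2][O-:8].COC(=O)CCC[SH:1]`

Which bonds have to be made and broken here: C3-S1, O8-H1, S1-H1? You read them off the reaction as drawn: `C[C:3](C)=[O+:2][O-:8].COC(=O)CCC[SH:1]>>COC(=O)CCC[S:1][C:3](C)(C)[O:2][OH:8]`. As drawn, from left to right, this step is an addition of the S-H bond of a single thiol molecule across a carbonyl oxide, computed in the gas phase.

What do you have on the left? The carbonyl oxide, `C[C:3](C)=[O+:2][O-:8]`, is a chain of three atoms, C3, O2 and O8. C3 carries two methyl groups and a double bond to O2; O2 bears the formal positive charge, and O8, singly bonded to it, bears the formal negative charge. The thiol, `COC(=O)CCC[SH:1]`, is a methyl ester with a chain of three methylene groups; S1 stands at the other end of that chain from the ester group and holds H1. And on the right? You find one molecule, `COC(=O)CCC[S:1][C:3](C)(C)[O:2][OH:8]`, with no formal charge. Which bonds are new? C3-S1 forms, joining the sulfur of the thiol to the carbon of the carbonyl oxide, and O8-H1 forms at the terminal oxygen. Which bond is gone? S1-H1 breaks: H1 passes from S1 to O8. C3-O2 drops to a single bond. What surrounds C3 now? Two methyl groups, S1 and O2. And O8? It is bonded to O2 and H1.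

One set of geometries, optimised at B3LYP-D3(BJ)/def2-SVP, serves both levels; by reaction energy is meant the difference between the separate, relaxed molecules of the two sides; the energies are electronic, in the gas phase. This step's reaction energy is -42.5 kcal/mol at B3LYP-D3(BJ)/def2-SVP and -36.9 kcal/mol at B3LYP-D3(BJ)/def2-TZVP: the reaction energy shifts by +5.6 kcal/mol. For this class (92 counted steps), the same change of level shifts the reaction energy by +6.0 kcal/mol in the median, by +5.2 kcal/mol to +7.4 kcal/mol in eight of ten; this step, one of those counted, lies inside that span. As to a further step of the class, its reaction energy at B3LYP-D3(BJ)/def2-SVP plus 6.0 kcal/mol stands for the one at B3LYP-D3(BJ)/def2-TZVP; 1.4 kcal/mol is the margin, as far as that span reaches from the median; the margin tells how well the one level can stand in for the other in this class, not how accurate either is. Worked on this step, -42.5 kcal/mol plus 6.0 kcal/mol makes -36.5 kcal/mol, where B3LYP-D3(BJ)/def2-TZVP gives -36.9 kcal/mol, a gap of 0.4 kcal/mol, inside the margin; without the median shift the two values lie 5.6 kcal/mol apart.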